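Notes to self, on one saddle point. Two bonds to make in `N#CC[C:1](CC#N)=[C:9]=O.[CH:2]#[CH:6]>>N#CC[C:1]1(CC#N)[C:9](=O)[CH:2]=[CH:6]1`: C1-C6 and C9-C2. As drawn, no bond breaks. C1-C9 drops to a single bond, and C2-C6 goes from a triple bond to a double bond. The step drawn here, read from left to right, is a [2+2] cycloaddition of a ketene with an alkyne to a cyclobutenone. The ring of the product has four atoms, and both arms with a cyano group stay on one ring carbon.

Now the open questions. How high is the barrier of this step? Which kind of energy does that number belong to, and where does the count start? This saddle point carries several correct numbers, and I want them lined up for later. Convention for these notes: barriers are counted from the separated molecules; unless something else is named they are given in electronic energy, in the gas phase, at ωB97M-V/def2-TZVP//B3LYP-D3(BJ)/def2-SVP.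

Start from the bare electronic number: the step has a barrier of 27.6 kcal/mol in electronic energy above the separated molecules at ωB97M-V/def2-TZVP//B3LYP-D3(BJ)/def2-SVP in the gas phase. Zero-point energy is the vibrational energy that a molecule keeps even in its lowest state. With that term included, the step has a barrier of 28.2 kcal/mol in electronic energy with zero-point energy above the separated molecules at ωB97M-V/def2-TZVP//B3LYP-D3(BJ)/def2-SVP in the gas phase. Going from electronic energy to electronic energy with zero-point energy at B3LYP-D3(BJ)/def2-SVP in the gas phase moves the barrier, counted from the separated molecules, by 0.6 kcal/mol, which counts as about the same. Enthalpy comes next, and the step has a barrier of 27.1 kcal/mol in enthalpy above the separated molecules at ωB97M-V/def2-TZVP//B3LYP-D3(BJ)/def2-SVP in the gas phase. Going from electronic energy to enthalpy at B3LYP-D3(BJ)/def2-SVP in the gas phase moves the barrier, counted from the separated molecules, by 0.5 kcal/mol, which counts as about the same.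

Free energy in the harmonic treatment is next: the step shows a barrier of 38.4 kcal/mol in free energy (harmonic, 1 atm) above the separated molecules at ωB97M-V/def2-TZVP//B3LYP-D3(BJ)/def2-SVP in the gas phase. For the shift on the way there, going from electronic energy to free energy (harmonic, 1 atm) at B3LYP-D3(BJ)/def2-SVP in the gas phase raises the barrier, counted from the separated molecules, by 10.8 kcal/mol. Treating the low modes after Grimme, the step shows a barrier of 38.5 kcal/mol in free energy (low modes after Grimme, 1 atm) above the separated molecules at ωB97M-V/def2-TZVP//B3LYP-D3(BJ)/def2-SVP in the gas phase. The standard state is the last switch. Back in the harmonic treatment, the step shows a barrier of 36.5 kcal/mol in free energy (harmonic, 1 M) above the separated molecules at ωB97M-V/def2-TZVP//B3LYP-D3(BJ)/def2-SVP in the gas phase. Grimme's low modes on that standard state give a barrier of 36.6 kcal/mol in free energy (low modes after Grimme, 1 M) above the separated molecules at ωB97M-V/def2-TZVP//B3LYP-D3(BJ)/def2-SVP in the gas phase.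

Every barrier so far starts from the separated molecules. The two partners also form a complex, and that minimum at the reactant end of the path is a zero of its own. Counted from there, the step has a barrier of 32.0 kcal/mol in electronic energy above the complex of the two partners at ωB97M-V/def2-TZVP//B3LYP-D3(BJ)/def2-SVP in the gas phase. Harmonic free energy from that zero shows a barrier of 35.2 kcal/mol in free energy (harmonic, 1 M) above the complex of the two partners at ωB97M-V/def2-TZVP//B3LYP-D3(BJ)/def2-SVP in the gas phase. How far apart do the two zeros lie? Counted from the complex of the two partners the barrier in electronic energy at B3LYP-D3(BJ)/def2-SVP in the gas phase is 5.6 kcal/mol higher than counted from the separated molecules. One caution: in a basis of this size each partner borrows the other's basis functions once the two are close, which lowers the complex and the transition state by a few kcal/mol against the separated molecules (basis-set superposition).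

Where does the step lead? The path has a -42.1 kcal/mol reaction energy in electronic energy between the minima at the two ends of the path at B3LYP-D3(BJ)/def2-SVP in the gas phase. It also has a -40.5 kcal/mol reaction energy in electronic energy between the minima at the two ends of the path at ωB97M-V/def2-TZVP//B3LYP-D3(BJ)/def2-SVP in the gas phase.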